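In the reaction `CC[n:9]1[n:4][c:5](-c2ccc(Br)cc2)[o:2][c:3]1=O>>CC[N-:9][N+:4]#[C:5]c1ccc(Br)cc1.O=[C:3]=[O:2]`, an ethyl group sits on the ring nitrogen N9, a para-bromophenyl group sits on the ring carbon C5, and a carbonyl oxygen sits on the ring carbon C3. As drawn, from left to right, this step is a loss of carbon dioxide from a 1,3,4-oxadiazol-2(3H)-one to a nitrile imine. The reactant is a five-membered ring, and its atoms run N9, N4, C5, O2, C3 and back to N9. C3 is bonded to three heteroatoms: N9, O2 and the carbonyl oxygen. C5 stands between N4 and O2 and carries the aryl group, while N4 bears no substituent. The drawn reactant has no formal charge on any atom. Two bonds break, C5-O2 and N9-C3, and both are bonds of the ring; no bond forms between atoms that were apart. These two breaks part the ring into two molecules, one holding C3, O2 and the carbonyl oxygen, the other holding N9, N4 and C5 with their groups. In carbon dioxide, C3-O2 rises to a double bond, and C3 now bears two oxygen atoms and no nitrogen. In the open chain of the other product, C5-N4 is a triple bond, N4 bears a formal positive charge and N9 a formal negative charge. On geometries from B3LYP-D3(BJ)/def2-SVP throughout: electronic energies in the gas phase, with barriers from the reactant at its lowest located minimum. The barrier of this step: 54.9 kcal/mol at B3LYP-D3(BJ)/def2-SVP; 51.9 kcal/mol at B3LYP-D3(BJ)/def2-TZVP; the move, -3.0 kcal/mol. Of its class 92 steps are computed alike: for them that move has a median of -2.8 kcal/mol, and eight of ten lie between -3.2 kcal/mol and -2.5 kcal/mol: this step lies inside that span. In eight of ten or more of these steps the class's median, added to the barrier at B3LYP-D3(BJ)/def2-SVP, gave the barrier at B3LYP-D3(BJ)/def2-TZVP to within 0.4 kcal/mol: on a next step of the class computed alike allow for that much. 3.0 kcal/mol is this step's miss with nothing added, 0.2 kcal/mol its miss with the median added (54.9 kcal/mol gives 52.1 kcal/mol, against 51.9 kcal/mol at B3LYP-D3(BJ)/def2-TZVP); the second is within the allowance. The 92 steps counted include this step. This step's barrier is better taken from ωB97M-V/def2-TZVP, which on the same geometries gives 60.9 kcal/mol.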